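`C[C@@H](O)[CH2:4][CH2:7][CH:2]=O`

Which of the bonds C2-H4, C4-H4, C7-C2 and C4-C7 have to be made, which broken and which changed in order in the step `C[C@@H](O)[CH2:4][CH2:7][CH:2]=O>>C[C@@H](O)[CH:4]=[CH2:7].O=[CH2:2]`? In this step a carbon-hydrogen bond forms, a carbon-carbon bond breaks, a carbon-hydrogen bond breaks and a carbon-carbon single bond becomes a double bond; the steps of its class, steps that start from one molecule, taken from two public data sets and computed anew, all share this pattern of bonds between the same elements. The class takes in which changing bonds share an atom and leaves out all else in a structure; in size the members go up to 10 non-hydrogen atoms.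

The reactant `C[C@@H](O)[CH2:4][CH2:7][CH:2]=O` is an open-chain hydroxy aldehyde. Its aldehyde carbon C2 bears the doubly bonded oxygen and one hydrogen, and it is joined to the methylene carbon C7. C7 carries two hydrogens and is joined to C4, a second methylene carbon. C4 carries H4 and one further hydrogen, and its remaining neighbour is the stereocentre, the carbon with the hydroxy group and the methyl group. The answer to the question reads off the drawing: C2-H4 forms, between the aldehyde carbon and the hydrogen taken from C4. C4-H4 breaks and C7-C2 breaks, which cuts the chain in two. C4-C7 rises to a double bond. At the saddle point C4, H4, C2 and C7 form a ring of four atoms. The products are `[CH2:7]=[CH:4][C@@H](C)O`, an alcohol with a new terminal double bond, where C4 now bears one hydrogen and C7 two, and `[CH2:2]=O`, formaldehyde, where C2 now bears the former H4 as its second hydrogen.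

Both barriers count from the minimum at the reactant end of the path, at B3LYP-D3(BJ)/def2-SVP in the gas phase, with geometries and harmonic frequencies of that level; in this class one molecule passes through the saddle point. No vibration is ever at rest; what all of them keep at absolute zero is the zero-point energy, and its change enters the barrier. In electronic energy the barrier is 69.5 kcal/mol, with zero-point energy 66.2 kcal/mol: this step's correction comes to -3.3 kcal/mol. -3.7 kcal/mol is the median correction over 270 of the class's steps, and -5.7 kcal/mol to -2.9 kcal/mol holds four in five of them; the step told here lies inside that range. For a further step of the class: its electronic barrier less 3.7 kcal/mol, margin 2.0 kcal/mol: enough in at least four of five counted steps. 69.5 kcal/mol less 3.7 kcal/mol leaves 65.8 kcal/mol; computed: 66.2 kcal/mol; the gap, 0.4 kcal/mol, lies inside the margin.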